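`C[N-:2][N+:5]#[C:3]c1ccccc1.N#CC[N:6]=[CH2:1]`

How do these two molecules become one ring, and how high is the climb on the way there?

Start with the bonds. C3-N6 and N2-C1 are the two that have to be made, and the labels show where they go: `C[N-:2][N+:5]#[C:3]c1ccccc1.N#CC[N:6]=[CH2:1]>>C[N:2]1[N:5]=[C:3](c2ccccc2)[N:6](CC#N)[CH2:1]1`. Of the bonds already there, C3-N5 is drawn triple on the left and double on the right, and N6-C1 drops to a single bond. The step drawn here, read from left to right, is a 1,3-dipolar cycloaddition of a nitrile imine to an imine.

Now read the partners atom by atom. In the nitrile imine, N2 carries a methyl group and the negative formal charge, N5 carries the positive formal charge, and C3 bears the phenyl ring. In the imine, N6 bears a methylene group that carries the cyano group, and C1 is a methylene end. C3 meets N6 and N2 meets C1, so a ring of five atoms closes: C1, N2, N5, C3 and N6. In that ring N5 and C3 share a double bond, C1 stands between N2 and N6, and each substituent stays on its atom. The product is drawn with the charges on N2 and N5 gone.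

Your answer lies along the path, so we walk it from the reactant end to the product end. Two conventions come ahead of any figure. Bond orders are Wiberg bond orders in the IAO basis. Unless something else is named, an energy here is an electronic energy at B3LYP-D3(BJ)/def2-SVP in the gas phase and a barrier is counted from the complex of the two partners.

Now watch C3 with N6 and N2 with C1: once 3% of the stretch of the path in which the bonds change lies behind, the electronic energy at B3LYP-D3(BJ)/def2-SVP in the gas phase has come to 5.5 kcal/mol above the complex of the two partners; C3-N6 measures 2.64 Å (bond order 0.05), N2-C1 measures 2.57 Å (0.09).

Where does the transition state lie? 37% of the stretch of the path in which the bonds change lies before the transition state.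

How high does it stand? For the climb the calculation gives an 8.8 kcal/mol barrier at B3LYP-D3(BJ)/def2-SVP in the gas phase, in electronic energy, above the complex of the two partners, beside a 9.9 kcal/mol barrier at ωB97M-V/def2-TZVP//B3LYP-D3(BJ)/def2-SVP in the gas phase, in electronic energy, above the complex of the two partners.

How far have the bonds come at that point? Judged by how far the bond changes have come at the transition state, 23% on average (under 40% early, over 60% late), the transition state is early; the per cent of the stretch says where it lies on the way, which is another measure. The path runs in one stage.

Now return to C3 with N6 and N2 with C1: once 74% of the stretch of the path in which the bonds change lies behind, the electronic energy at B3LYP-D3(BJ)/def2-SVP in the gas phase has come to 11.3 kcal/mol below the complex of the two partners; C3-N6 measures 1.78 Å (bond order 0.75), N2-C1 measures 1.85 Å (0.71).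

At 74% of that stretch the path is not yet at its end: the energy there lies 40.6 kcal/mol above the minimum at the product end of the path. In the calculation the step has a reaction energy of -51.9 kcal/mol at B3LYP-D3(BJ)/def2-SVP in the gas phase, in electronic energy, between the minima at the two ends of the path.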